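The ester group of `CC(=O)O[C@H:3]1[CH:1]=[CH:9][CH2:2][S:4]1(=O)=O` sits on C3, the ring carbon bonded to S4, and C3 bears one hydrogen besides. On the other side of S4 stands C2, a plain methylene. S4 itself carries two oxo oxygens. C1 lies next to C3, C9 lies next to C2, and the ring's double bond joins C1 and C9. The ring has five members.

The products as drawn are the diene `[CH2:2]=[CH:9]/[CH:1]=[CH:3]\OC(C)=O` and sulfur dioxide, `O=[S:4]=O`. Reading one side against the other, the bonds that break are C3-S4 and C2-S4, and S4 leaves with both of its oxygens. C3-C1 rises to a double bond, C9-C2 rises to a double bond, and C1-C9 drops to a single bond. C3, C1, C9 and C2 thus become the four-carbon chain of the diene, with the ester oxygen on C3 at one end and C2 as the methylene at the other. The ester group itself appears in none of the bonds that change.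

From these structures one would expect both carbon-sulfur bonds to break in a single transition state, and the path would then run in one stage. The forecaster reasoned that the ester oxygen would feed the developing p orbital at C3 as C3-S4 stretched. It also thought that the same oxygen would weaken C3-S4 in the reactant. The forecaster concluded that C3-S4 would give way before C2-S4. For the barrier, the forecaster argued that two bonds to sulfur must be stretched before the transition state delivered any stabilisation, and it expected the oxygen at C3 to lower the barrier against the unsubstituted ring. The transition state should lie midway, with both bonds stretched and the diene still unfinished.

Following the path calls for two conventions. Barriers are counted from the minimum at the reactant end of the path; unless something else is named they are given in electronic energy, in the gas phase, at B3LYP-D3(BJ)/def2-SVP. Bond orders are Wiberg bond orders in the IAO basis and charges are IAO charges.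

What there is to look at in the molecule is the pair of bonds to sulfur. At 3% of the stretch of the path in which the bonds change the electronic energy at B3LYP-D3(BJ)/def2-SVP in the gas phase is 5.1 kcal/mol above the minimum at the reactant end of the path, with C3-S4 at 1.97 Å (bond order 0.63), C2-S4 at 1.87 Å (0.72).

Where along this stretch does the transition state lie? The transition state comes at 47% of the stretch of the path in which the bonds change. The blind forecast that the transition state would be central holds: judged by how far the bond changes have come, the transition state is central.

How high is the summit? The climb to it comes out as a 16.7 kcal/mol barrier in electronic energy above the minimum at the reactant end of the path at B3LYP-D3(BJ)/def2-SVP in the gas phase. Right beside it stands a 31.3 kcal/mol barrier in electronic energy above the minimum at the reactant end of the path at ωB97M-V/def2-TZVP//B3LYP-D3(BJ)/def2-SVP in the gas phase. As to the height of the climb, the blind forecast of 32.0 kcal/mol for the barrier in electronic energy above the minimum at the reactant end of the path at B3LYP-D3(BJ)/def2-SVP in the gas phase lies 15.3 kcal/mol over the calculated value.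

Do the two bonds to sulfur change together or one after the other? C3-S4 reaches half of its change at 41% of the stretch of the path in which the bonds change, and C2-S4 reaches half of its change at 52% of that stretch. Regarding the sequence, the blind forecast that C3-S4 would change before C2-S4 along the path has the numbers leaning in its favour: they put C3-S4 ahead, though not by enough on every measure for a firm call.

Towards the product end, the same pair of bonds is the thing to read once more. At 97% of the stretch of the path in which the bonds change the electronic energy at B3LYP-D3(BJ)/def2-SVP in the gas phase is 2.4 kcal/mol above the minimum at the reactant end of the path, with C3-S4 at 2.87 Å (bond order 0.03), C2-S4 at 2.70 Å (0.09). For the form of the path as a whole, the blind forecast that the path would run in one stage holds: along the path the bonds change in one stage.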